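At the reactant end of the path, before any bond has started to change, one molecule stands alone: an intact tetrazole. The reaction as drawn is `C[c:3]1[n:8][n:5][n:9](-c2ccc(C#N)cc2)[n:6]1>>C[C:3]#[N+:6][N-:9]c1ccc(C#N)cc1.[N:8]#[N:5]`. The step drawn here, read from left to right, is a loss of dinitrogen from a 2,5-disubstituted tetrazole to a nitrile imine. The reactant `C[c:3]1[n:8][n:5][n:9](-c2ccc(C#N)cc2)[n:6]1` is a five-membered ring of one carbon atom and four nitrogen atoms, and it carries no formal charge. Going round the ring from the carbon, the atoms run C3, N8, N5, N9, N6, and N6 closes the ring back onto C3. Two ring atoms bear substituents. The ring carbon C3 carries a methyl group. The ring nitrogen N9 carries a phenyl ring, and that phenyl ring has a cyano group para to N9. The atoms N8, N5 and N6 bear no substituent. N6 lies between the two substituted atoms and is bonded to both of them. N8 and N5 form the unsubstituted pair on the other side of the ring, with N8 next to C3 and N5 next to N9.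

Two bonds break, and both are ring bonds. C3-N8 breaks on one side of the unsubstituted pair, and N9-N5 breaks on the other side. No new bond joins two atoms that were apart: the other two changes lie in bonds that the tetrazole already has. The pair N8 and N5 leaves as dinitrogen `[N:8]#[N:5]`, and N5-N8 is the triple bond of that small molecule. The remaining atoms make up the open chain of the nitrile imine `C[C:3]#[N+:6][N-:9]c1ccc(C#N)cc1`. Along that chain stand the methyl group, C3, N6, N9 and the cyano-bearing phenyl ring. C3-N6 is drawn there as a triple bond. The chain carries a positive formal charge on N6 and a negative formal charge on N9, and it is neutral overall. The methyl group stays on C3 and the phenyl ring stays on N9 from one end of the path to the other. The cyano group takes no part in the bond changes. One ring molecule goes in, and two open molecules come out.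

At B3LYP-D3(BJ)/def2-SVP in the gas phase: electronic energies, counted from the minimum at the reactant end of the path; a bond's progress is the share made of its change in Wiberg bond order between the path's two ends. The step has a barrier of 36.8 kcal/mol and a reaction energy of +15.4 kcal/mol. The saddle point in numbers: C3-N8 1.77 Å (bond order 0.54) and N9-N5 2.19 Å (bond order 0.30). On the mean the two breaking bonds have come 68% of their way at the saddle point; the 74 steps of its class computed alike show a median of 68%, eight of ten between 67% and 71%: this step lies at that median. These steps split at their median reaction energy, +20.4 kcal/mol: the less uphill half has its saddle points at a median of 68%, the other half at 69%: within a point of each other: in this class the two halves do not part; this step is of the less uphill half. Three classes, computed alike and ordered by their median reaction energies, each with that median and, behind it, the median of how far the bonds have come at its saddle points: a 1,3-dipolar cycloaddition of an azomethine imine to an alkene, 120 steps: -37.5 kcal/mol, 31%; a 1,3-dipolar cycloaddition of a nitrone to an alkene, 415 steps: -20.9 kcal/mol, 39%; this step's class, 74 steps: +20.4 kcal/mol, 68%. Eight of ten or more of the steps of this step's class keep within 3 points of its median; allow for as much on a next step of the class.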